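Reading the reacting atoms straight off the drawing: `CC(C)/[CH:2]=[S+:5]/[O-:6].CS(=O)(=O)[C:3](C)=[CH2:1]>>CC(C)[C@@H:2]1[S:5][O:6][CH2:1][C@:3]1(C)S(C)(=O)=O`. The step drawn here, read from left to right, is a 1,3-dipolar cycloaddition of a sulfine (a thiocarbonyl oxide) to an alkene.

In the left-hand molecule, `CC(C)/[CH:2]=[S+:5]/[O-:6]`, C2 carries an isopropyl group and one hydrogen. C2 is double-bonded to S5, which has a formal plus charge, and S5 is singly bonded to O6, which has a formal minus charge. So the three-atom unit runs C2, S5, O6, with its ends at C2 and O6, and S5 carries nothing beyond those two atoms.

In the other molecule, `CS(=O)(=O)[C:3](C)=[CH2:1]`, the double bond runs between C3 and C1. C1 is a methylene end with two hydrogens. C3 is the substituted end: it carries a methyl group and a methylsulfonyl group, bonded directly through the sulfur. That sulfur, with its two oxygens and its own methyl group, has no label and stays outside the reacting atoms.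

The pairing as drawn joins C2 to C3 and O6 to C1. C2-C3 forms and O6-C1 forms, two new bonds. C2-S5 drops to a single bond, and C3-C1 drops to a single bond. At the saddle point the reacting atoms form a ring of five atoms, endo.

The product has a new five-membered ring with no formal charges. C2 now bears the ring sulfur, the isopropyl group and a hydrogen. C3 now bears the methyl and methylsulfonyl groups with two ring carbons, and both are drawn as defined stereocentres.

On geometries from B3LYP-D3(BJ)/def2-SVP throughout: electronic energies in the gas phase, with barriers from the complex of the two partners. The two molecules first bind to a complex that lies 13.9 kcal/mol below them at B3LYP-D3(BJ)/def2-SVP; from the separated molecules the saddle point stands at 1.4 kcal/mol: the barriers here count from the complex, where the climb starts. The depth of the complex is no sharp number here: in a double-zeta basis close partners borrow each other's basis functions, and that lowers both the complex and the transition state by a few kcal/mol against the separated molecules. +8.3 kcal/mol: by so much this step's barrier moves from B3LYP-D3(BJ)/def2-SVP, 15.3 kcal/mol, to ωB97M-V/def2-TZVP, 23.6 kcal/mol. The class's own record, 450 steps computed alike: a median move of +8.0 kcal/mol, eight of ten from +7.0 kcal/mol to +8.9 kcal/mol: this step lies inside that span. In eight of ten or more of these steps the class's median, added to the barrier at B3LYP-D3(BJ)/def2-SVP, gave the barrier at ωB97M-V/def2-TZVP to within 1.0 kcal/mol: on a next step of the class computed alike allow for that much. On this step itself 15.3 kcal/mol with the median added gives 23.3 kcal/mol, 0.3 kcal/mol from the 23.6 kcal/mol at ωB97M-V/def2-TZVP: within that allowance; without the median added the miss is 8.3 kcal/mol; this step is one of the 450 steps counted.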